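The bonds to be made and broken carry their atom labels in the drawn reaction, `C[C:9](C)=[CH:5][O:8][C:3](N)=O>>C[C:9](C)([C:3](N)=O)[CH:5]=[O:8]`. What changes in this step is this: a carbon-carbon bond forms, a carbon-oxygen bond breaks, a carbon-oxygen single bond becomes a double bond and a carbon-carbon double bond becomes a single bond; the class of this step holds steps that start from one molecule, taken from a public data set and computed anew, that share one pattern of such changes with it. In the steps of one class the same bonds change and the same ones share an atom; the members have at most 10 non-hydrogen atoms.

The starting molecule is an open-chain carbamate in which the single-bonded oxygen, O8, stands on an alkene carbon. That alkene is the double bond between C9 and C5. C9 bears two methyl groups and no hydrogen. C5 bears one hydrogen and O8. O8 has two neighbours, C5 and C3. C3 is the carbonyl carbon of the carbamate and bears O8, a doubly bonded oxygen and an amino group. No atom carries a formal charge as drawn.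

C3-C9 forms, joining the carbonyl carbon to the alkene carbon with the two methyl groups. C3-O8 breaks, parting the carbonyl carbon from the oxygen. C5-O8 rises to a double bond, and C9-C5 drops to a single bond. In the reactant the path from C3 to C9 runs through O8 and C5, and at the saddle point these reacting atoms form a ring of four atoms.

The product holds an aldehyde and a primary amide on one carbon: C9 now has four carbon neighbours, the two methyl groups, the aldehyde carbon C5 and the amide carbon C3.

Geometries from B3LYP-D3(BJ)/def2-SVP; on them electronic energies in the gas phase, barriers from the minimum at the reactant end of the path. +2.5 kcal/mol: by so much this step's barrier moves from B3LYP-D3(BJ)/def2-SVP, 67.5 kcal/mol, to ωB97M-V/def2-TZVP, 70.0 kcal/mol. Of its class 82 steps are computed alike: for them that move has a median of +1.4 kcal/mol, and eight of ten lie between -0.2 kcal/mol and +2.8 kcal/mol: this step lies inside that span. The class moves by +1.4 kcal/mol in the median, by less than its allowance; on a single step the median may help or not; what carries over to a next step computed alike is the barrier at B3LYP-D3(BJ)/def2-SVP plus the class's median, with an allowance of 1.6 kcal/mol, as an estimate of the barrier at ωB97M-V/def2-TZVP: eight of ten or more of the counted steps lay inside. This step's own two misses: 2.5 kcal/mol with nothing added, 1.1 kcal/mol with the median added (68.9 kcal/mol against 70.0 kcal/mol); the second is within the allowance. This step belongs to the 82 steps counted.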